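`FC(F)(F)[C:8]([CH:4]=[C:3]=[O:6])=[O:5].C[C:2](CC(F)F)=[O:10]`

C8 carries a trifluoromethyl group and a double bond to O5. Next to it stands C4, the end of a ketene whose central carbon C3 is double-bonded to O6. In the ketone partner, C2 bears a methyl group and a methylene group that leads on to a difluoromethyl group, and C2 is double-bonded to O10. The reaction as drawn is `FC(F)(F)[C:8]([CH:4]=[C:3]=[O:6])=[O:5].C[C:2](CC(F)F)=[O:10]>>C[C@:2]1(CC(F)F)[O:5][C:8](C(F)(F)F)=[CH:4][C:3](=[O:6])[O:10]1`.

Which bonds have to change? Two bonds form, O5-C2 and C3-O10. C8-C4 rises to a double bond. O5-C8 drops to a single bond, C4-C3 drops to a single bond, and C2-O10 drops to a single bond. The product holds a six-membered ring with two oxygen atoms in it.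

As drawn, from left to right, this step is a [4+2] cycloaddition of an alpha-oxoketene with a carbonyl compound to a 1,3-dioxin-4-one.

What should this pairing cost, and what should it release? The forecaster reasoned that the trifluoromethyl group on C8 would make C3 a better acceptor and lower the barrier. It thought that the side chain on C2 would pull density away from O10 and offset part of that gain. The forecaster argued that a ketene double bond and a ketone pi bond would be traded for two new single bonds to oxygen, and that the energy should fall clearly. It judged that conjugation in the reactant would temper that gain.

How high is the saddle point? The level is ωB97M-V/def2-TZVP//B3LYP-D3(BJ)/def2-SVP in the gas phase and the energies are given in electronic energy, unless something else is named; a barrier is counted from the separated molecules. The calculation finds a barrier of 1.3 kcal/mol in electronic energy above the separated molecules at ωB97M-V/def2-TZVP//B3LYP-D3(BJ)/def2-SVP in the gas phase. The blind forecast of 12.0 kcal/mol for the barrier in electronic energy above the separated molecules at ωB97M-V/def2-TZVP//B3LYP-D3(BJ)/def2-SVP in the gas phase came out 10.7 kcal/mol too high. Seen from the other starting point, the same saddle point has a barrier of 8.5 kcal/mol in electronic energy above the complex of the two partners at ωB97M-V/def2-TZVP//B3LYP-D3(BJ)/def2-SVP in the gas phase.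

What becomes of the barrier as the kind of energy changes? The first correction brings a barrier of 3.2 kcal/mol in electronic energy with zero-point energy above the separated molecules at ωB97M-V/def2-TZVP//B3LYP-D3(BJ)/def2-SVP in the gas phase. The next rung is a barrier of 2.5 kcal/mol in enthalpy above the separated molecules at ωB97M-V/def2-TZVP//B3LYP-D3(BJ)/def2-SVP in the gas phase. Then comes a barrier of 16.8 kcal/mol in free energy (harmonic, 1 atm) above the separated molecules at ωB97M-V/def2-TZVP//B3LYP-D3(BJ)/def2-SVP in the gas phase.

The treatment of low modes after Grimme sets the entropy of each vibration between that of a harmonic oscillator and that of a free rotor, closer to the rotor the softer the vibration, while zero-point energy and enthalpy stay harmonic. That treatment gives a barrier of 17.6 kcal/mol in free energy (low modes after Grimme, 1 atm) above the separated molecules at ωB97M-V/def2-TZVP//B3LYP-D3(BJ)/def2-SVP in the gas phase. The last variable is the standard state, with a barrier of 14.9 kcal/mol in free energy (harmonic, 1 M) above the separated molecules at ωB97M-V/def2-TZVP//B3LYP-D3(BJ)/def2-SVP in the gas phase. Beside it stands a barrier of 15.7 kcal/mol in free energy (low modes after Grimme, 1 M) above the separated molecules at ωB97M-V/def2-TZVP//B3LYP-D3(BJ)/def2-SVP in the gas phase.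

Where does the step lead? The path ends with a -20.7 kcal/mol reaction energy in electronic energy between the minima at the two ends of the path at ωB97M-V/def2-TZVP//B3LYP-D3(BJ)/def2-SVP in the gas phase. It also shows a -18.7 kcal/mol reaction energy in electronic energy between the minima at the two ends of the path at B3LYP-D3(BJ)/def2-SVP in the gas phase. The step carries a -28.2 kcal/mol reaction energy in electronic energy between the separate, relaxed molecules of the two sides at ωB97M-V/def2-TZVP//B3LYP-D3(BJ)/def2-SVP in the gas phase. The blind forecast of -18.0 kcal/mol for the reaction energy in electronic energy between the separate, relaxed molecules of the two sides at ωB97M-V/def2-TZVP//B3LYP-D3(BJ)/def2-SVP in the gas phase came out 10.2 kcal/mol too high.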